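Let us start with what stands on the board. The furan `CC[c:2]1[cH:4][cH:6][cH:9]o1` is a five-membered ring with one oxygen, and its two carbons next to that oxygen are C2 and C9. C2 carries the ethyl group; C9 carries only a hydrogen. Between them run C4 and C6, each with a hydrogen. The partner, `C[N:1]=[O:3]`, is small: a methyl group on N1, and N1 doubly bonded to O3.

Now we look at the product, `CC[C@:2]12[CH:4]=[CH:6][C@H:9]([O:3][N:1]1C)O2`. N1 sits on C2, the carbon with the ethyl group, and O3 sits on C9. So two bonds form: C2-N1 is a new bond and C9-O3 is a new bond. The bond C4-C6 rises to a double bond. C2-C4 drops to a single bond, C6-C9 drops to a single bond, and N1-O3 drops to a single bond. The ring oxygen of the furan stays where it is and becomes a bridge between C2 and C9.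

At the saddle point the reacting atoms form a ring of six atoms, and its shape is exo. This saddle point and the minima on both sides of it were optimised at B3LYP-D3(BJ)/def2-SVP in the gas phase; each further level is a single point on those structures.

What do we want to know? How high is the climb from the two separate molecules to this saddle point? And how does the number differ when we hand the same structures to another level? Before any energy goes on the board, we fix our convention: unless something else is named, an energy here is an electronic energy at B3LYP-D3(BJ)/def2-SVP in the gas phase, and a barrier is counted from the separated molecules.

We take the shifts first, one level after another. For the nearest relative, with the same basis set, in electronic energy in the gas phase, the change from B3LYP-D3(BJ)/def2-SVP to PBE0-D3(BJ)/def2-SVP//B3LYP-D3(BJ)/def2-SVP lowers the barrier, counted from the separated molecules, by 2.4 kcal/mol. Next on our list, in electronic energy in the gas phase, the change from B3LYP-D3(BJ)/def2-SVP to M06-2X/6-31G(d)//B3LYP-D3(BJ)/def2-SVP raises the barrier, counted from the separated molecules, by 2.7 kcal/mol. Then come the two levels that share a functional. With the first of them, in electronic energy in the gas phase, the change from B3LYP-D3(BJ)/def2-SVP to ωB97X-D/6-311+G(d,p)//B3LYP-D3(BJ)/def2-SVP raises the barrier, counted from the separated molecules, by 5.2 kcal/mol. With the second, in electronic energy in the gas phase, the change from B3LYP-D3(BJ)/def2-SVP to ωB97X-D/def2-TZVP//B3LYP-D3(BJ)/def2-SVP raises the barrier, counted from the separated molecules, by 7.5 kcal/mol.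

Now the barriers themselves. At the geometry's own level we write down a barrier in electronic energy above the separated molecules at B3LYP-D3(BJ)/def2-SVP in the gas phase that comes to 16.6 kcal/mol. In the same order as above, the next entry is a barrier in electronic energy above the separated molecules at PBE0-D3(BJ)/def2-SVP//B3LYP-D3(BJ)/def2-SVP in the gas phase that comes to 14.2 kcal/mol. Below it goes a barrier in electronic energy above the separated molecules at M06-2X/6-31G(d)//B3LYP-D3(BJ)/def2-SVP in the gas phase that comes to 19.3 kcal/mol. The fourth line of our column is a barrier in electronic energy above the separated molecules at ωB97X-D/6-311+G(d,p)//B3LYP-D3(BJ)/def2-SVP in the gas phase that comes to 21.8 kcal/mol. We close the column with a barrier in electronic energy above the separated molecules at ωB97X-D/def2-TZVP//B3LYP-D3(BJ)/def2-SVP in the gas phase that comes to 24.1 kcal/mol.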